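`C/[N+:3]([CH2-:1])=[CH:5]/[C:2](C)=[O:7].Cl[C:9]#[CH:10]`

How does an acetyl group on C5, set against an ethyl group, change the barrier when this ylide meets the alkyne, and what differs at the transition state?

Good question; let us take it slowly. Start with what the drawing of the acetyl member shows: `C/[N+:3]([CH2-:1])=[CH:5]/[C:2](C)=[O:7].Cl[C:9]#[CH:10]>>C[N:3]1[CH2:1][CH:10]=[C:9](Cl)[C@@H:5]1[C:2](C)=[O:7]`. C5 carries the acetyl group, whose carbonyl carbon is C2 and whose oxygen is O7. C5 is double-bonded to N3, and N3 also holds a methyl group and the methylene end C1. The alkyne brings C9, which carries chlorine, and C10, which carries hydrogen. Two bonds form, C5-C9 and C1-C10, and the ring that closes has five atoms: N3, C1, C10, C9 and C5. The ethyl member has an ethyl group in that place: `[CH2-]/[N+](C)=C\CC`. The group that differs stands on an atom that gains a bond.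

Before any calculation, what might one say from these structures? The forecaster reasoned that the acetyl group would pull negative charge from C5 onto O7 and would make the ylide more stable before reaction. The forecaster thought that this would also make the ylide a weaker nucleophilic partner. It reasoned that an ethyl group would leave the ylide unstabilized, with its occupied frontier orbital high and a small gap to the acceptor orbital of the alkyne. The forecaster expected the ethyl member to have the lower barrier, and it guessed a value for the gap.

Unless the sentence names something else, read every energy as electronic energy at ωB97M-V/def2-TZVP on geometries from B3LYP-D3(BJ)/def2-SVP in the gas phase and every barrier as measured from the separated molecules. On the direction: the blind forecast that the ethyl member would have the lower barrier holds: the barrier in electronic energy above the separated molecules at ωB97M-V/def2-TZVP//B3LYP-D3(BJ)/def2-SVP in the gas phase for the acetyl member, 5.7 kcal/mol, is higher than that for the ethyl member, 0.7 kcal/mol. The blind forecast of 3.0 kcal/mol for the gap by which the ethyl member would lie below the other, both barriers taken in electronic energy above the separated molecules at ωB97M-V/def2-TZVP//B3LYP-D3(BJ)/def2-SVP in the gas phase, came out 2.0 kcal/mol too small, which counts as a hit. Set side by side in the calculation, the barrier in electronic energy above the separated molecules at ωB97M-V/def2-TZVP//B3LYP-D3(BJ)/def2-SVP in the gas phase of the ethyl member lies 5.0 kcal/mol below that of the acetyl member.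

Now the transition states, bond by bond. The bond orders are of Wiberg's kind, in the IAO basis, at B3LYP-D3(BJ)/def2-SVP. C5-C9 is the bond at the carbon that carries the group. The two members are about the same in the C5-C9 distance and the synchronicity, all at the transition state. At the methylene end of the ylide stands C1-C10, and there C1-C10 at the transition state of the ethyl member, 2.72 Å, is longer than that bond at the transition state of the acetyl member, 2.42 Å. Turning to the progress of the two new bonds, the mean share of their change in bond order that the two forming bonds have made at the transition state of the acetyl member, 21%, is larger than that at the transition state of the ethyl member, 14%. Within each member, C1-C10 and C5-C9 are about equally far along at the transition state of the acetyl member, and C5-C9 and C1-C10 are about equally far along at the transition state of the ethyl member. The transition state is early in both members. At the far end of the step, the reaction energy in electronic energy between the separate, relaxed molecules of the two sides at ωB97M-V/def2-TZVP//B3LYP-D3(BJ)/def2-SVP in the gas phase for the acetyl member, -76.2 kcal/mol, is higher than that for the ethyl member, -94.9 kcal/mol.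

Does the C1-C10 distance at the transition state go along with the barrier here?

In this pair the lower barrier in electronic energy above the separated molecules at ωB97M-V/def2-TZVP//B3LYP-D3(BJ)/def2-SVP in the gas phase goes with the longer C1-C10 distance at the transition state.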